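I start with what is drawn. The reactant is `[H]/N=[C:1]1/C[CH:6]=[C:7](O)[C:4]1=O`. It is a five-membered carbon ring. C1 carries the exocyclic imine nitrogen. C4 is the ketone carbon, joined to C1 on one side and to C7 on the other. C7 carries the hydroxy group and is double-bonded to C6. An unlabelled methylene carbon links C6 and C1.

The product is `[H]/N=[C:1]1/C[CH:6]1[C:7](O)=[C:4]=O`. I compare the two drawings atom by atom. C4-C1 breaks. C1-C6 forms, so C1, C6 and the methylene carbon make a three-membered ring. C7-C6 drops to a single bond. C4-C7 rises to a double bond, and C4 ends as the central carbon of a ketene unit hanging off the small ring. The four reacting atoms C1, C4, C7 and C6 form a ring of four at the transition state.

What would one expect from the structures alone? The forecaster reasoned that the product combines several costly features, namely a three-membered ring with an exocyclic imine and a ketene. It reasoned that the reverse closure should run with little resistance, so the forward barrier should be the reaction's energy cost with a small extra on top. The forecaster concluded that the barrier would be very high and that the transition state would be late. On the sequence, the forecaster thought the hydroxy oxygen could push electron density toward the forming ketene while C1 was still distant from C6. It expected C4-C1 to change before C1-C6, and it expected a path in two stages over a single transition state.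

Now I walk the path. Two conventions come before anything else. For the energies, energies are given in electronic energy at B3LYP-D3(BJ)/def2-SVP in the gas phase, unless something else is named, and a barrier is counted from the minimum at the reactant end of the path. For the bonding, by bond order is meant the Wiberg bond order in the IAO basis, by charge the IAO charge.

I go to the top of the profile and look at the two sigma bonds around C1. There, 62% into the stretch of the path in which the bonds change, the electronic energy at B3LYP-D3(BJ)/def2-SVP in the gas phase stands at 88.6 kcal/mol above the minimum at the reactant end of the path; C1-C6 is 1.72 Å long (bond order 0.60), C4-C1 is 2.02 Å long (0.36). This point is the summit, and the calculation assigns the step a barrier of 88.6 kcal/mol in electronic energy above the minimum at the reactant end of the path at B3LYP-D3(BJ)/def2-SVP in the gas phase. Single-point refinement on the same geometry yields a barrier of 90.7 kcal/mol in electronic energy above the minimum at the reactant end of the path at ωB97M-V/def2-TZVP//B3LYP-D3(BJ)/def2-SVP in the gas phase. On the height, the blind forecast of 58.0 kcal/mol for the barrier in electronic energy above the minimum at the reactant end of the path at B3LYP-D3(BJ)/def2-SVP in the gas phase was 30.6 kcal/mol too low.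

Where on the path does this summit sit? The blind forecast that the transition state would be late holds: judged by how far the bond changes have come, the transition state is late.

Next I want the product end. What remains of the old bond there, and how does the three-membered ring look? Close to the end, 96% into the stretch of the path in which the bonds change, the electronic energy at B3LYP-D3(BJ)/def2-SVP in the gas phase stands at 73.9 kcal/mol above the minimum at the reactant end of the path; C1-C6 is 1.54 Å long (bond order 0.88), C4-C1 is 2.36 Å long (0.06).

Which of the two bonds moves when? C1-C6 reaches half of its change at 54% of the stretch of the path in which the bonds change, and C4-C1 reaches half of its change at 55% of that stretch. Concerning the sequence, the blind forecast that C4-C1 would change before C1-C6 along the path stays open: the calculation does not settle it.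

One question is left, the form of the profile between the two ends. As for that form, the forecast that the path would run in two stages does not hold: the path runs in one stage.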